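The question is how high the barrier lies for the step `c1(CN(C[C:9]#[CH:7])CCC2CCN(Cc3ccccc3)CC2)nc2c(O)cccc2cc1.C1CCC([N:6]=[N+:8]=[N-:5])CC1>>c1ccc(c2c1ccc(n2)CN(CCC1CCN(CC1)Cc1ccccc1)C[c:9]1[cH:7][n:6](C2CCCCC2)[n:8][n:5]1)O`, and how long C7-N6 and C9-N5 are at its transition state.

The forecaster thought of the azide as a three-atom component and of the triple bond as a two-atom component, with both new bonds forming in one step. The forecaster saw the structures, the changing bonds, the method and the questions, and no number. The forecaster judged the alkyne to be unactivated, with an amine nitrogen on the propargylic carbon and no conjugating group on the triple bond. It assumed that the cyclohexyl group would act as a simple secondary alkyl group. The forecaster reasoned that the quinoline, the phenol and the benzylpiperidine were too remote to affect the electronics. It concluded that the barrier should come mainly from bending the azide and the alkyne out of linearity. The forecaster expected a barrier like that of a simple alkyl azide with a small alkyne. It also expected dispersion between the cyclohexyl ring and the large substrate to lower this a little in the gas phase. The forecaster expected the two forming bonds to differ slightly in length at the saddle point. It reasoned that the bond from the substituted nitrogen N6 to the unhindered terminal carbon C7 should be the shorter, and that the bond from the end nitrogen N5 to the substituted internal carbon C9 should be the longer.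

The drawing shows a cycloaddition of an azide to a terminal alkyne that gives the 1,4-triazole. In the drawn product N6 carries the cyclohexyl ring, C7 carries a hydrogen, and C9 carries the methylene group attached to the amine nitrogen.

The structures and energies come from OrbMol v2 (a neural network potential). The potential approximates ωB97M-V with def2-TZVPD. A small network taught on related steps at the potential's target DFT level corrected both geometries and energies. The measure is gas-phase electronic energy, from the separate molecules. For this step the calculation gives an activation barrier of 15.0 kcal/mol; the blind forecast of 18.0 kcal/mol for the barrier turned out 3.0 kcal/mol too high. The overall balance is a reaction energy that comes to -82.1 kcal/mol between the separate, relaxed molecules of the two sides. One starting conformer stands behind the barrier.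

Now the bonds. Wiberg bond orders and charges were computed with GFN2-xTB. The two forming bonds carry a bond order of 0.25 for C7-N6 in the transition structure and a bond order of 0.26 for C9-N5. The bonds of the alkyne and the azide show a bond order of 2.59 for C7-C9, a bond order of 1.47 for N6-N8 and a bond order of 2.07 for N8-N5. As for charge, the substrate has given up electron density at the saddle point, and the cyclohexyl azide has taken up electron density at the transition state.

The two new bonds of the triazole appear with C7-N6 at 1.35 Å at the path's end and C9-N5 measuring 1.36 Å in the path's last minimum. The saddle point itself has a C7-N6 length of 2.14 Å at the saddle point. The forecast of 2.15 Å for C7-N6 lay 0.01 Å too long. For the other forming bond, the computed structure has C9-N5 of length 2.15 Å in the transition state; the forecast of 2.28 Å for C9-N5 proved 0.13 Å too long.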